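Five reacting atoms form the ring in which the bonds change, in `C[Si](C)(C)[N:2]=[N+:3]=[N-:8].C[C:7]#[C:4]Br>>C[Si](C)(C)[n:2]1[n:3][n:8][c:7](C)[c:4]1Br`: N2, N3 and N8 of the azide chain, and C4 and C7 of the carbon-carbon triple bond. As drawn, from left to right, this step is a 1,3-dipolar cycloaddition of an azide to an alkyne. N2 carries the trimethylsilyl group, C4 carries the bromine and C7 carries the methyl group. Two new bonds, N2-C4 and N8-C7, close the ring. How high is the saddle point on the way to that ring? From which starting point is its height counted, and what becomes of the number when the kind of energy changes?

Unless something else is named, an energy here is an electronic energy at ωB97M-V/def2-TZVP on geometries from B3LYP-D3(BJ)/def2-SVP in the gas phase, and a barrier is counted from the separated molecules. For this step the calculation gives a barrier of 23.2 kcal/mol in electronic energy above the separated molecules at ωB97M-V/def2-TZVP//B3LYP-D3(BJ)/def2-SVP in the gas phase.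

The first correction to the bare electronic energy is the zero-point energy. The same saddle point then stands at a barrier of 23.8 kcal/mol in electronic energy with zero-point energy above the separated molecules at ωB97M-V/def2-TZVP//B3LYP-D3(BJ)/def2-SVP in the gas phase. The enthalpy of activation is the enthalpy of the transition state minus the enthalpy of the reactants at the same temperature and pressure, the heat taken up on the way to the saddle point. Here the computed value is a barrier of 23.5 kcal/mol in enthalpy above the separated molecules at ωB97M-V/def2-TZVP//B3LYP-D3(BJ)/def2-SVP in the gas phase. The free energy comes next, in its harmonic form. The saddle point lies at a barrier of 35.2 kcal/mol in free energy (harmonic, 1 atm) above the separated molecules at ωB97M-V/def2-TZVP//B3LYP-D3(BJ)/def2-SVP in the gas phase. As a shift, going from electronic energy to free energy (harmonic, 1 atm) at B3LYP-D3(BJ)/def2-SVP in the gas phase raises the barrier, counted from the separated molecules, by 12.0 kcal/mol. The treatment of the low modes is the next choice on the line. A different handling of those modes leads to a barrier of 36.0 kcal/mol in free energy (low modes after Grimme, 1 atm) above the separated molecules at ωB97M-V/def2-TZVP//B3LYP-D3(BJ)/def2-SVP in the gas phase. The standard state is the last choice. Under the other standard state, the two treatments give a barrier of 33.3 kcal/mol in free energy (harmonic, 1 M) above the separated molecules at ωB97M-V/def2-TZVP//B3LYP-D3(BJ)/def2-SVP in the gas phase and a barrier of 34.2 kcal/mol in free energy (low modes after Grimme, 1 M) above the separated molecules at ωB97M-V/def2-TZVP//B3LYP-D3(BJ)/def2-SVP in the gas phase.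

All of these values share one zero, the separated molecules. There is a second starting point for the count. On that count the calculation places a barrier of 27.5 kcal/mol in electronic energy above the complex of the two partners at ωB97M-V/def2-TZVP//B3LYP-D3(BJ)/def2-SVP in the gas phase. The saddle point also stands at a barrier of 29.8 kcal/mol in free energy (harmonic, 1 atm) above the complex of the two partners at ωB97M-V/def2-TZVP//B3LYP-D3(BJ)/def2-SVP in the gas phase. How far apart do the two zeros lie? Counted from the complex of the two partners the barrier in electronic energy at B3LYP-D3(BJ)/def2-SVP in the gas phase is 6.5 kcal/mol higher than counted from the separated molecules. The depth of the complex is no sharp number here: in a double-zeta basis close partners borrow each other's basis functions, and that lowers both the complex and the transition state by a few kcal/mol against the separated molecules.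

The path ends at the ring of `Cc1nnn([Si](C)(C)C)c1Br`. Between its two ends lies a reaction energy of -65.4 kcal/mol in electronic energy between the minima at the two ends of the path at ωB97M-V/def2-TZVP//B3LYP-D3(BJ)/def2-SVP in the gas phase. Beside it stands a reaction energy of -62.6 kcal/mol in electronic energy between the minima at the two ends of the path at B3LYP-D3(BJ)/def2-SVP in the gas phase.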